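All the forecaster could see were the drawn structures, the bonds that change, the level and the medium; no number of the calculation reached it. The reaction as drawn is `c1ccc([N+:4](=[CH2:8])[O-:1])cc1.C/[CH:3]=[CH:5]\OC(F)(F)F>>C[C@@H:3]1[O:1][N:4](c2ccccc2)[CH2:8][C@@H:5]1OC(F)(F)F`. As drawn, from left to right, this step is a 1,3-dipolar cycloaddition of a nitrone to an alkene. Partner A is `[CH2:8]=[N+:4]([O-:1])c1ccccc1`, which bears O1, N4 and C8, and partner B is `C/[CH:3]=[CH:5]\OC(F)(F)F`, which bears C3 and C5.

On partner A, N4 carries a phenyl group, and O1 and the methylene carbon C8 are the two ends of the dipole. On partner B, C3 carries a methyl group and C5 carries a trifluoromethoxy group. Two bonds form, C8-C5 and O1-C3, and the product is a ring of five atoms: O1, N4, C8, C5 and C3. C8-N4 and C5-C3 each drop to a single bond.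

The forecaster expected the trifluoromethoxy group to activate the alkene only mildly. It reasoned that conjugation with the phenyl ring would make the nitrone somewhat less reactive. The forecaster concluded that the barrier should be somewhat higher than for the plainest nitrone and alkene. On geometry, the forecaster expected C8-C5 to be the shorter of the two new bonds because of the open methylene end and its attack on C5. It reasoned that O1-C3 would trail because of the methyl group on C3 and a less reactive oxygen end. The forecaster judged that both bonds would still be much longer than in the product. The forecaster concluded that the transition state should be early because the ring would still be far from closed in an exothermic step.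

Now the calculation. The path has a single stage, and its transition state has a single imaginary frequency of 404i cm-1. The level is ωB97M-V/def2-TZVP//B3LYP-D3(BJ)/def2-SVP in the gas phase, the energies are given in electronic energy and a barrier is counted from the separated molecules, unless something else is named. The transition state computed for this step is the endo one; the exo one lies lower in energy. The orbitals of the two partners are the place to start. The gap from the HOMO of partner A to the LUMO of partner B at B3LYP-D3(BJ)/def2-SVP, 6.3 eV, is larger than the gap from the HOMO of partner B to the LUMO of partner A at B3LYP-D3(BJ)/def2-SVP, 5.5 eV. Next comes the cost of reaching the transition state, split into the distortion of each partner and the interaction between them. The 10.9 kcal/mol of electronic energy to distort partner A, the 10.1 kcal/mol of electronic energy to distort partner B and the electronic interaction energy of -15.4 kcal/mol between them add up to the barrier of 5.6 kcal/mol in electronic energy above the separated molecules at B3LYP-D3(BJ)/def2-SVP in the gas phase. The main figure for the climb is a barrier that comes to 11.5 kcal/mol above the separated molecules, in electronic energy at ωB97M-V/def2-TZVP//B3LYP-D3(BJ)/def2-SVP in the gas phase. The blind forecast of 17.5 kcal/mol for the barrier in electronic energy above the separated molecules at ωB97M-V/def2-TZVP//B3LYP-D3(BJ)/def2-SVP in the gas phase proved 6.0 kcal/mol too high. For the finished ring the calculation has a reaction energy that comes to -38.5 kcal/mol between the separate, relaxed molecules of the two sides, in electronic energy at ωB97M-V/def2-TZVP//B3LYP-D3(BJ)/def2-SVP in the gas phase.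

What a chemist wants next is the shape at the top of the climb, one new bond at a time. The carbon-carbon bond shows up in the computed path as C8-C5 at 1.53 Å at the product end of the path and C8-C5 at 2.16 Å at the transition state. The forecast of 2.20 Å for C8-C5 proved 0.04 Å too long, which counts as a hit. The carbon-oxygen bond appears in the optimised structures as O1-C3 at 1.45 Å at the product end of the path and O1-C3 at 2.20 Å at the transition state. The forecast of 2.40 Å for O1-C3 proved 0.20 Å too long.

How far have the bonds come at that point? The charges are IAO charges and the bond orders are of Wiberg's kind, in the IAO basis, at B3LYP-D3(BJ)/def2-SVP. The new bonds carry a bond order of 0.38 for C8-C5 at the transition state and a bond order of 0.30 for O1-C3. Inside the two partners the old links carry a bond order of 1.35 for C8-N4, a bond order of 1.51 for C5-C3 and a bond order of 1.22 for N4-O1. Set against the two ends of the path, C8-C5 has made 39% of its change in bond order, and O1-C3 has made 32% of its change in bond order. The two forming bonds have made 35% of their change in bond order on average. The blind forecast that the transition state would be early holds: this is an early transition state.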